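The forecaster could see the drawn reactant `[H]/N=[CH:6]\[N:8](C)[CH2:5][NH:4]O`, the two products `C=NC` and `[H]/N=C\NO`, and the list of bonds that change. It could see no geometry of the saddle point, no energy and no bond order.

What do the structures say by themselves? C6 is bonded to N8, N8 bears a methyl group and is bonded to the methylene carbon C5, and C5 is bonded to N4, which bears the hydroxy group. In the step N4-C6 forms, N8-C6 breaks and C5-N4 breaks, while C5-N8 rises to a double bond. The reacting atoms N4, C5, N8 and C6 close a ring of four atoms at the transition state.

How high would the barrier be? The forecaster reasoned that a ring of four reacting atoms gives poor orbital overlap and a cramped geometry. It thought that the lone pairs on the nitrogen atoms would ease the passage somewhat. The forecaster judged that the oxygen next to N4 should weaken the attack of N4 on C6, and it thought that C6 would be a reluctant partner since two nitrogen atoms are already conjugated with it. The methyl group and the imino nitrogen were expected to help only mildly.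

Where on the path would the saddle point lie? The forecaster reasoned that the bonds traded on both sides should come close to balance in energy, so it expected a transition state near the middle of the path.

How long would the changing bonds be there? The forecaster expected the new bond from N4 to C6 to be partly made. It thought that the bond from N8 to C6 would be stretched to about the same length, and it guessed that this bond would stay the slightly shorter one since it starts with some double-bond character.

Now the geometry. The optimised saddle point has N4-C6 at 1.57 Å at the transition state, against N4-C6 at 1.38 Å at the product end of the path. For this forming bond, the blind forecast of 1.95 Å for N4-C6 at the transition state was 0.38 Å too long.

The bond that releases C6 starts with N8-C6 at 1.39 Å at the reactant end of the path, and the saddle point shows N8-C6 at 2.12 Å at the transition state. The forecast of 1.88 Å for N8-C6 was 0.24 Å too short.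

The third bond of the ring is C5-N4, for which the calculation finds C5-N4 at 1.66 Å.

How far has each bond come? Here by bond order is meant the Wiberg bond order in the IAO basis, by charge the IAO charge, at B3LYP-D3(BJ)/def2-SVP. In these terms N4-C6 has made 70% of its change in bond order at the transition state, and N8-C6 has made 74% of its change in bond order. In contrast, C5-N4 has made 33% of its change in bond order. Across the ring, on average the three forming and breaking bonds stand at 59% of their change in bond order. On the position of the saddle point, the blind forecast that the transition state would be central holds: this is a central transition state.

What remains is the energy. Throughout, the level is ωB97M-V/def2-TZVP//B3LYP-D3(BJ)/def2-SVP in the gas phase and the energies are given in electronic energy, unless something else is named; a barrier is counted from the minimum at the reactant end of the path. The passage through the ring of four atoms costs a barrier in electronic energy above the minimum at the reactant end of the path at ωB97M-V/def2-TZVP//B3LYP-D3(BJ)/def2-SVP in the gas phase that comes to 74.3 kcal/mol. As to that height, the blind forecast of 39.0 kcal/mol for the barrier in electronic energy above the minimum at the reactant end of the path at ωB97M-V/def2-TZVP//B3LYP-D3(BJ)/def2-SVP in the gas phase was 35.3 kcal/mol too low.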